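`C=C(C)[N:5]=[C:8]=C.[CH4:6]`

Read from the structures as drawn, N5 carries a carbon that bears a methyl group and a methylene end, and C8 sits between N5 and a terminal methylene, doubly bonded to both. The partner is methane, with only hydrogens on C6, one of them H6. The reaction is `C=C(C)[N:5]=[C:8]=C.[CH4:6]>>C=C(C)[NH:5][C:8](=C)[CH3:6]`. In it C6-C8 forms, N5-H6 forms, C6-H6 breaks and N5-C8 drops to a single bond. The reacting atoms C6, H6, N5 and C8 make a ring of four atoms at the transition state.

The forecaster argued that the carbon-hydrogen bond of methane would be strong and unpolarized, with no way to stabilize a partial charge on C6. The forecaster judged that this four-center transfer would be geometrically cramped, and it expected a barrier that reflected both points. The forecaster reasoned that C6-H6 would have to lengthen considerably before N5 could take H6. It expected C6-H6 to change earlier than N5-H6. The forecaster concluded that the transition state would be late, since so much of the methane bond would have to break before the forming bonds paid back. It reasoned that the hydrogen transfer would dominate the saddle region and that C6-C8 would close only on the descent. The path should then run in two stages through its single transition state.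

For the energies that follow, unless something else is named, an energy here is an electronic energy at B3LYP-D3(BJ)/def2-SVP in the gas phase, and a barrier is counted from the complex of the two partners. Bond orders are Wiberg bond orders in the IAO basis and charges are IAO charges.

Along the path, the atoms to watch are C6, N5 and H6. 27% into the stretch of the path in which the bonds change, the electronic energy at B3LYP-D3(BJ)/def2-SVP in the gas phase stands at 56.6 kcal/mol above the complex of the two partners; C6-C8 is 2.08 Å long (bond order 0.17), N5-H6 is 1.82 Å long (0.03), C6-H6 is 1.09 Å long (0.81).

Where does the transition state lie? The transition state lies at 65% of the stretch of the path in which the bonds change. For the climb to that point, the calculation gives a barrier of 81.2 kcal/mol in electronic energy above the complex of the two partners at ωB97M-V/def2-TZVP//B3LYP-D3(BJ)/def2-SVP in the gas phase. On the path's own energies the figure is a barrier of 79.4 kcal/mol in electronic energy above the complex of the two partners at B3LYP-D3(BJ)/def2-SVP in the gas phase. On the height of the climb, the blind forecast of 58.0 kcal/mol for the barrier in electronic energy above the complex of the two partners at B3LYP-D3(BJ)/def2-SVP in the gas phase came out 21.4 kcal/mol too low. Concerning the position of the saddle point, the blind forecast that the transition state would be late does not hold: the three forming and breaking bonds have made 47% of their change in bond order at the transition state, on average: by that measure (under 40% early, over 60% late) it is central; where it lies on the way, in per cent of the stretch, is another measure.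

Do the bonds change together or one after the other? C6-H6 reaches half of its change at 61% of the stretch of the path in which the bonds change, C6-C8 reaches half of its change at 63% of that stretch, and N5-H6 reaches half of its change at 73% of that stretch. The guess that C6-C8 would close only on the descent does not hold: that bond is half formed just before the transition state, ahead of N5-H6. The blind forecast that the path would run in two stages does not hold: along the path the bonds change in one stage. At the transition state, C6-H6 is further along than N5-H6. Regarding the transfer of H6, the blind forecast that C6-H6 would change before N5-H6 along the path has the numbers leaning in its favor: they put C6-H6 ahead, though not by enough on every measure for a firm call.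

Past the saddle point, the same three bonds at C6 and N5 can be read again. 77% into the stretch of the path in which the bonds change, the electronic energy at B3LYP-D3(BJ)/def2-SVP in the gas phase stands at 69.5 kcal/mol above the complex of the two partners; C6-C8 is 1.81 Å long (bond order 0.76), N5-H6 is 1.27 Å long (0.55), C6-H6 is 1.50 Å long (0.16). The point at 77% of that stretch is not the path's end: its energy stands 92.8 kcal/mol above the minimum at the product end of the path. The step has a -23.3 kcal/mol reaction energy in electronic energy between the minima at the two ends of the path at B3LYP-D3(BJ)/def2-SVP in the gas phase.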